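`[CH2:8]=[S+:7][O-:5].c1coc([C:2]2=[CH:3]CCC2)n1`

Two new bonds have to be made, C8-C3 and O5-C2, in the reaction `[CH2:8]=[S+:7][O-:5].c1coc([C:2]2=[CH:3]CCC2)n1>>c1coc([C@@:2]23CCC[C@@H:3]2[CH2:8][S:7][O:5]3)n1`. As drawn, from left to right, this step is a 1,3-dipolar cycloaddition of a sulfine (a thiocarbonyl oxide) to an alkene. The sulfine `[CH2:8]=[S+:7][O-:5]` is a chain of three heavy atoms: the methylene end C8 is joined to S7, and S7 is joined to O5, with a formal plus charge on S7 and a formal minus charge on O5. The alkene `[CH:3]1=[C:2](c2ncco2)CCC1` is a cyclopentene whose double bond runs between C2 and C3. C2 carries an oxazole ring, bonded through the carbon that stands between the ring oxygen and the ring nitrogen, and C3 carries one hydrogen. So C8, the carbon end of the sulfine, has to find C3, and O5, the oxygen end, has to find C2, the carbon that bears the oxazole. C8-S7 drops to a single bond and C3-C2 drops to a single bond. The new ring holds C2, C3, C8, S7 and O5, five atoms, and it shares the bond between C2 and C3 with the carbocycle. In the drawn product C2 has O5, the oxazole and two ring carbons around it, and C3 keeps its hydrogen.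

Before the path itself, a word on the figures: unless something else is named, an energy here is an electronic energy at B3LYP-D3(BJ)/def2-SVP in the gas phase, and a barrier is counted from the complex of the two partners. By bond order is meant the Wiberg bond order in the IAO basis. The two gaps to watch are C8-C3 and O5-C2: at 2% of the stretch of the path in which the bonds change the electronic energy at B3LYP-D3(BJ)/def2-SVP in the gas phase is 4.5 kcal/mol above the complex of the two partners, with C8-C3 at 2.57 Å (bond order 0.10), O5-C2 at 2.82 Å (0.04).

Where does the transition state lie? The transition state lies at 25% of the stretch of the path in which the bonds change. The climb to it comes out as a barrier of 9.9 kcal/mol in electronic energy above the complex of the two partners at B3LYP-D3(BJ)/def2-SVP in the gas phase. Beside that stands a barrier of 18.0 kcal/mol in electronic energy above the complex of the two partners at ωB97M-V/def2-TZVP//B3LYP-D3(BJ)/def2-SVP in the gas phase. How far have the bond changes come at that saddle point? Judged by how far the bond changes have come at the transition state, 28% on average (under 40% early, over 60% late), the transition state is early; the per cent of the stretch says where it lies on the way, which is another measure. Which of the two new bonds has come further there? C8-C3 is further along than O5-C2 at the transition state.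

Do C8-C3 and O5-C2 form together or one after the other? Along the path O5-C2 lags behind C8-C3. Counted along the stretch, C8-C3 reaches half of its change at 27% of the stretch of the path in which the bonds change, and O5-C2 reaches half of its change at 75% of that stretch. The path runs in two stages through a single transition state, with no minimum between them.

Now look again at C8-C3 and O5-C2: at 100% of the stretch of the path in which the bonds change the electronic energy at B3LYP-D3(BJ)/def2-SVP in the gas phase is 24.2 kcal/mol below the complex of the two partners, with C8-C3 at 1.55 Å (bond order 0.99), O5-C2 at 1.55 Å (0.85). Note that at 100% of that stretch the path is not yet at its end: the energy there lies 9.9 kcal/mol above the minimum at the product end of the path. The step comes out with a -34.1 kcal/mol reaction energy in electronic energy between the minima at the two ends of the path at B3LYP-D3(BJ)/def2-SVP in the gas phase. A basis as small as def2-SVP describes oxidised sulfur poorly. For steps of this kind the more reliable ωB97M-V/def2-TZVP puts the reaction energy about 4 kcal/mol higher than B3LYP-D3(BJ)/def2-SVP does, which would make it about -30 kcal/mol for this step.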